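`CS[C:4](=[S:9])[O:7][c:6]1ccc(C2CCC2)cc1`

The bonds to ask about are C6-S9 and C6-O7, in the step `CS[C:4](=[S:9])[O:7][c:6]1ccc(C2CCC2)cc1>>CS[C:4]([S:9][c:6]1ccc(C2CCC2)cc1)=[O:7]`. Read from left to right, C6-S9 forms and C6-O7 breaks. C6 is a carbon of the benzene ring, and the ring carries a cyclobutyl group at the para position. In the reactant, C4 holds S9 by a double bond, O7 by a single bond, and a methylthio group besides. On the product side, C4-S9 drops to a single bond and O7-C4 rises to a double bond, while the methylthio group stays on C4. As drawn, from left to right, this step is a 1,3 shift of an aryl group from oxygen to sulfur in O-aryl thiono compounds.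

What has to be known before any barrier is quoted? Its level. The saddle point and the minima on both sides were optimised at B3LYP-D3(BJ)/def2-SVP in the gas phase, and every other level named here is a single point on those geometries. Three questions stay open. How much does this one barrier differ from level to level? What does the dispersion term contribute to it? And how far does the reaction energy differ across the same levels? One convention holds from here on: unless the sentence names something else, read every energy as electronic energy at B3LYP-D3(BJ)/def2-SVP in the gas phase and every barrier as measured from the reactant at its lowest located minimum.

The shifts come ahead of the barriers, each counted from the geometry's own level. Start with B3LYP/6-31G(d), which differs from that level in the dispersion term and in the basis set: from B3LYP-D3(BJ)/def2-SVP to B3LYP/6-31G(d)//B3LYP-D3(BJ)/def2-SVP the barrier, counted from the reactant at its lowest located minimum, moves by 0.6 kcal/mol: the two values count as about the same; both barriers are in electronic energy in the gas phase. The next question isolates the dispersion term, with the basis set held: at B3LYP-D3(BJ)/def2-SVP, in electronic energy, the D3(BJ) dispersion term moves the barrier, counted from the reactant at its lowest located minimum, by 0.3 kcal/mol: the two values count as about the same. Restore the term and keep the other basis set, which gives B3LYP-D3(BJ)/6-31G(d): from B3LYP-D3(BJ)/def2-SVP to B3LYP-D3(BJ)/6-31G(d)//B3LYP-D3(BJ)/def2-SVP the barrier, counted from the reactant at its lowest located minimum, moves by 0.8 kcal/mol: the two values count as about the same; both barriers are in electronic energy in the gas phase. What happens at PBE0-D3(BJ)/def2-TZVP? From B3LYP-D3(BJ)/def2-SVP to PBE0-D3(BJ)/def2-TZVP//B3LYP-D3(BJ)/def2-SVP the barrier, counted from the reactant at its lowest located minimum, falls by 1.2 kcal/mol; both barriers are in electronic energy in the gas phase. And at ωB97X-D/def2-TZVP, the remaining level? From B3LYP-D3(BJ)/def2-SVP to ωB97X-D/def2-TZVP//B3LYP-D3(BJ)/def2-SVP the barrier, counted from the reactant at its lowest located minimum, rises by 2.2 kcal/mol; both barriers are in electronic energy in the gas phase.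

A shift is a difference, and a careful reader also asks for the values behind it. In the same order of levels, the barrier in electronic energy above the reactant at its lowest located minimum in the gas phase, always with the saddle point and the minima on both sides as optimised at B3LYP-D3(BJ)/def2-SVP, comes to 40.8 kcal/mol at B3LYP-D3(BJ)/def2-SVP, 40.2 kcal/mol at B3LYP/6-31G(d), 41.1 kcal/mol at B3LYP/def2-SVP, 40.0 kcal/mol at B3LYP-D3(BJ)/6-31G(d), 39.6 kcal/mol at PBE0-D3(BJ)/def2-TZVP and 43.0 kcal/mol at ωB97X-D/def2-TZVP.

Now the other end of the path: where does the product lie relative to the reactant? The calculation gives a reaction energy of -13.5 kcal/mol in electronic energy between the reactant and the product, each at its lowest located minimum at B3LYP-D3(BJ)/def2-SVP in the gas phase. The first two single points yield a reaction energy of -13.0 kcal/mol in electronic energy between the reactant and the product, each at its lowest located minimum at B3LYP/6-31G(d)//B3LYP-D3(BJ)/def2-SVP in the gas phase, and a reaction energy of -13.3 kcal/mol in electronic energy between the reactant and the product, each at its lowest located minimum at B3LYP/def2-SVP//B3LYP-D3(BJ)/def2-SVP in the gas phase. The third comes as a reaction energy of -13.1 kcal/mol in electronic energy between the reactant and the product, each at its lowest located minimum at B3LYP-D3(BJ)/6-31G(d)//B3LYP-D3(BJ)/def2-SVP in the gas phase. For the remaining two levels, the computed values are a reaction energy of -15.9 kcal/mol in electronic energy between the reactant and the product, each at its lowest located minimum at PBE0-D3(BJ)/def2-TZVP//B3LYP-D3(BJ)/def2-SVP in the gas phase, and a reaction energy of -15.6 kcal/mol in electronic energy between the reactant and the product, each at its lowest located minimum at ωB97X-D/def2-TZVP//B3LYP-D3(BJ)/def2-SVP in the gas phase.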